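Look at what sits on the triple bond of this alkyne, `C[C:9]#[C:8]c1ccc(Br)cc1`. C9 carries a methyl group, and C8 carries a para-bromophenyl ring. Now you take the partner, `[N-:3]=[N+:6]=[O:7]`, a chain of three atoms: N3 at one end with a formal negative charge, N6 in the middle with a formal positive charge, and O7 at the other end. What can these two molecules do? The two ends of the chain can bond to the two alkyne carbons and close a ring of five atoms. The alkyne carbons differ and the chain ends differ, so you have two pairings to consider.

Here is one of them, which we call path 1: `[N-:3]=[N+:6]=[O:7].C[C:9]#[C:8]c1ccc(Br)cc1>>C[c:9]1[o:7][n:6][n:3][c:8]1-c1ccc(Br)cc1`. O7-C9 forms and N3-C8 forms, giving `Cc1onnc1-c1ccc(Br)cc1`, with the oxygen on the methyl-bearing carbon. Path 2 swaps the pairing: `[N-:3]=[N+:6]=[O:7].C[C:9]#[C:8]c1ccc(Br)cc1>>C[c:9]1[n:3][n:6][o:7][c:8]1-c1ccc(Br)cc1`. Here O7-C8 forms and N3-C9 forms, giving `Cc1nnoc1-c1ccc(Br)cc1`, with the oxygen on the aryl-bearing carbon.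

What would you guess from the structures alone? The forecaster thought that the filled orbital of the triple bond would feed the empty orbital of the dipole, and that this empty orbital would be concentrated on N3. It argued that the aryl ring would spread the filled orbital over itself, and that the larger coefficient would sit on C9. N3 with C9 should then give the best overlap. It reasoned that positive character would build on C8 as N3 bound C9, and that the bromophenyl ring would delocalize it. It expected that path 1 would put the charge on the methyl-bearing carbon with far less stabilization. The forecaster expected that path 2 would have the lower barrier.

The level is ωB97M-V/def2-TZVP//B3LYP-D3(BJ)/def2-SVP in the gas phase, the energies are given in electronic energy and a barrier is counted from the complex of the two partners, unless something else is named. On the two barriers, the blind forecast that path 2 would have the lower barrier does not hold: the barrier in electronic energy above the complex of the two partners at ωB97M-V/def2-TZVP//B3LYP-D3(BJ)/def2-SVP in the gas phase on path 2, 33.0 kcal/mol, and that on path 1, 32.7 kcal/mol, are about the same. The barrier in electronic energy above the complex of the two partners at ωB97M-V/def2-TZVP//B3LYP-D3(BJ)/def2-SVP in the gas phase of path 1 and that of path 2 lie 0.3 kcal/mol apart, which counts as about the same. Path 1 and path 2 lie too close to name a winner.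

So what do the two saddle points look like? At each one the reacting atoms form a ring of five atoms. The charges are IAO charges and the bond orders are of Wiberg's kind, in the IAO basis, at B3LYP-D3(BJ)/def2-SVP. The transition state is early in both paths. Take the new bonds of path 1: O7-C9 stands at 22% of its change in bond order at the transition state of path 1, and N3-C8 stands at 29% of its change in bond order. Now turn to path 2, where O7-C8 stands at 22% of its change in bond order at the transition state of path 2, and N3-C9 stands at 30% of its change in bond order.

And what do you find on the two alkyne carbons? Path 1 has a charge of 0.03 e on C9 at the transition state of path 1 and a charge of -0.06 e on C8. Path 2 shows a charge of -0.01 e on C8 at the transition state of path 2 and a charge of -0.02 e on C9. At the two ends of the chain, the two paths are about the same in the charge on O7 and the charge on N3, all at the transition state.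

What about the two finished rings? The reaction energy in electronic energy between the minima at the two ends of the path at ωB97M-V/def2-TZVP//B3LYP-D3(BJ)/def2-SVP in the gas phase on path 2, -41.5 kcal/mol, is higher than that on path 1, -42.6 kcal/mol.

How far do the barriers hang on the method? Path 1 has a 29.0 kcal/mol barrier in electronic energy above the complex of the two partners at B3LYP-D3(BJ)/def2-SVP in the gas phase on path 1. Path 2 has a 28.9 kcal/mol barrier in electronic energy above the complex of the two partners at B3LYP-D3(BJ)/def2-SVP in the gas phase on path 2.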